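The bonds that form and break open this case, and the step that holds them is this one: `[CoH:5]<-1(<-[CH2:2]=[CH:3]1C[C@@H](Nc1ccc(Cl)cc1)c1cocc1)(<-[C-:4]#[O+])(<-[C-]#[O+])<-[P:6](C)(C)C>>[Co:5](<-[C-]#[O+])([C@H:3]([CH3:2])C[C@H](c1cocc1)Nc1ccc(cc1)Cl)(<-[C-:4]#[O+])<-[P:6](C)(C)C`

C2-H5 forms while Co5-H5 and Co5-C2 turn into an agostic contact.

The change drawn is an insertion of an alkene into a cobalt-hydrogen bond that gives the branched alkyl.

Arrows in the drawing mark ligand atoms that lend electrons to the metal, and arrows from neighbouring carbons stand for one side-on hold. Read in that way, the drawing gives the metal's surroundings: in the starting complex Co5 holds trimethylphosphine and two carbon monoxide ligands. The same cobalt carries H5 and the alkene of C2 and C3, and a chain on C3 runs through a methylene group to a carbon bearing a furan ring and the nitrogen of a chlorophenyl amine. On Co5, P6 starts beside H5. At the start the alkene lies across the line from Co5 to H5, so its turn is part of the climb.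

The forecaster saw the structures, the type of step, the method and a remark on the start, but no number. The forecaster took the start for a saturated cobalt hydride with the alkene held side-on, and judged that the alkene had to turn about its hold on the metal, giving up some back-donation, with that turn and the hydrogen shift merging into one climb. The phosphine, a strong donor, was taken to keep cobalt electron-rich and the alkene fairly tightly held. Hydrogen migration to a bound alkene seemed intrinsically easy, the spherical orbital of the hydride bonding in many directions, and the forecaster looked for a modest barrier, raised somewhat by crowding from the phosphine beside H5 and by the chain on C3 pressing against the phosphine and carbonyls once cobalt sat on that carbon. The product was read as an electron-deficient alkyl, in which the new carbon-hydrogen bond and an agostic contact from the new methyl group would only partly repay the lost side-on hold, leaving the step slightly uphill. The saddle point was pictured as fairly early, with H5 shared between Co5 and C2, Co5-H5 stretched only a little and C2-H5 still long.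

The origin of both energies and geometries is a neural network potential named OrbMol v2; OrbMol v2 approximates ωB97M-V/def2-TZVPD; a small network taught at that level on similar steps corrected energies and geometries alike.

All three points were computed with paired spins, as a singlet. The energies of the step come first.

Energies are gas-phase electronic energy, counted from the starting form.

The step requires a climb of 10.4 kcal/mol to the saddle point.

One initial conformer stands behind the barrier.

Forms with the ligands rearranged were not computed. The forecast of 12.0 kcal/mol for the barrier was 1.6 kcal/mol too high. The end lies 1.6 kcal/mol below the start, which leaves a return barrier of 12.0 kcal/mol. The guess of 4.0 kcal/mol for end minus start came out 5.6 kcal/mol too high. The electronic energies contain no zero-point energy, and a hydrogen moves in this step.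

The lengths follow, beginning with the hydrogen in transit. C2-H5 is 1.67 Å at the top of the barrier and 1.16 Å in the final form, and the guess for C2-H5 at the transition state, 1.62 Å, was 0.05 Å too short. Co5-H5 passes from 1.47 Å through 1.49 Å at the top of the barrier to 1.75 Å, and the guess of 1.53 Å for Co5-H5 at the saddle point was 0.04 Å too long. Co5-C2 is 2.06 Å in the starting form, 2.09 Å at the top of the barrier and 2.20 Å in the final form, and the angle Co5-H5-C2 is 83° at the top of the barrier. The carbons of the former alkene come next. C3-C2 comes to 1.41 Å at the top of the barrier, against 1.40 Å in the starting form and 1.50 Å in the final form, and at the top of the barrier Co5-C3 is 2.05 Å, in the final form 1.95 Å. The ligands on the metal complete the account. At the top of the barrier Co5-P6 measures 2.20 Å; it is 2.16 Å in the starting form and 2.21 Å in the final form, and Co5-C4 passes from 1.80 Å through 1.76 Å at the top of the barrier to 1.75 Å. In the final form C3 carries a methyl group and the chain, and cobalt holds C3, the phosphine and both carbonyl groups. At the end H5 and C2 are held by Co5 in an agostic contact that is not drawn. The drawing fixed which carbon ends on cobalt, and the calculation did not choose it.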